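Student: When the formyl group in `[H]/N=C(/C)C(C)(N)C=O` ends up on nitrogen in `C/C(N)=C(\C)NC=O`, how far has each bond come at the saddle point, and how high is the barrier?

Tutor: Let me begin with someone who saw only the two structures and no number. The forecaster pictured the formyl carbon bridging both of its partners in a tight four-membered arrangement. It reasoned that such a small ring would cost energy, and that the carbonyl group would have to twist to reach both ends. The forecaster thought that the amino group next to the departing carbon would ease the breaking. It argued that the imine nitrogen should be a good nucleophile toward a carbonyl carbon, so the forming bond should stay short for a shift of this kind. From this the forecaster expected two partial bonds of like length, with the breaking one expected to be the somewhat longer. It concluded that the transition state should be central.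

Now the structures themselves, with labels: `[H]/[N:8]=[C:5](/C)[C:4](C)(N)[CH:1]=O>>C/[C:4](N)=[C:5](\C)[NH:8][CH:1]=O`. In the reactant C4 carries a methyl group, an amino group and the formyl carbon C1, and its neighbour C5 is doubly bonded to N8. Between reactant and product C4-C1 breaks and N8-C1 forms. N8-C5 drops to a single bond, and C5-C4 rises to a double bond. The reacting atoms C1, C4, C5 and N8 make a ring of four atoms at the transition state.

What does that ring look like? The calculation gives lengths of 1.96 Å for C4-C1 and 1.53 Å for N8-C1 at the transition state. For the next numbers a definition is needed: by bond order is meant the Wiberg bond order in the IAO basis, by charge the IAO charge, at B3LYP-D3(BJ)/def2-SVP on the data set's geometries. The calculation finds a C4-C1 bond order of 0.51 at the transition state and an N8-C1 bond order of 0.82. The two bonds of the frame show an N8-C5 bond order of 1.53 and a C5-C4 bond order of 1.15. On how far each has come: C4-C1 stands at 48% of its change in bond order, and N8-C1 stands at 66% of its change in bond order. Set side by side, at the transition state, N8-C1 is further along than C4-C1. As an overall figure, on average the two forming and breaking bonds stand at 57% of their change in bond order at the transition state. The charges in the same picture include a charge of 0.24 e on C1 and a charge of -0.25 e on N8, and beside them stands a charge of 0.02 e on C4.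

Then the heights. A convention comes before them: energies are given in electronic energy at B3LYP-D3/TZVP in the gas phase, unless something else is named, and a barrier is counted from the reactant as the data set optimised it on its own. The saddle point and the energies, at B3LYP-D3/TZVP, come from the RGD1 data set, which assigned the saddle point to this reaction with a trained classifier and reports no path followed from it at a DFT level; ours, on the data set's geometries, are the bond orders and charges, at B3LYP-D3(BJ)/def2-SVP. The data set lists this step in the opposite direction: the side told here as the reactant is the one that it lists as the product, and the barrier told here is counted from the data set's own energies of the saddle point and of that side. For the step as written above, the calculation gives a 41.0 kcal/mol barrier in electronic energy at B3LYP-D3/TZVP in the gas phase (above the reactant as the data set optimised it on its own). Between the two sides it gives a reaction energy in electronic energy at B3LYP-D3/TZVP in the gas phase (between the molecules of the two sides, each as the data set optimised it on its own) that comes to -15.9 kcal/mol. For the way back it gives a reverse barrier in electronic energy at B3LYP-D3/TZVP in the gas phase (above the product as the data set optimised it on its own) that comes to 56.9 kcal/mol.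

That leaves the verdicts, item by item. On the look of the saddle point: the blind forecast that the transition state would be central holds: the saddle point is central. On the breaking bond: the blind forecast of 2.05 Å for C4-C1 at the transition state is 0.09 Å longer than the calculated value and counts as a hit. On the forming bond: the forecast of 1.95 Å for N8-C1 is 0.42 Å longer than the calculated value. On the barrier: the blind forecast of 37.0 kcal/mol for the barrier in electronic energy at B3LYP-D3/TZVP in the gas phase (above the reactant as the data set optimised it on its own) lies 4.0 kcal/mol under the calculated value.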